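Student: How high is the barrier when `CCNC(C)O` splits into `[H]/N=C\C` and `CCO` in a single step, and what does the saddle point look like?

Tutor: Let me begin with somebody who had only the drawings. The forecaster pictured the ethyl carbon being handed from nitrogen to oxygen inside a small ring of reacting atoms. It reasoned that such a ring would force the two heteroatoms to an acute angle at that carbon, where a substitution at saturated carbon should want them in line. The forecaster argued, mistakenly, that the oxygen electron pair needed for the attack would be drawn elsewhere during the same event; no other bond change in this step needs the oxygen's lone pairs. It thought that the nitrogen lone pair should help the carbon-oxygen bond of the hemiaminal to give, but that nothing would ease the cost of the ring. From this the forecaster concluded that the barrier should be large. The forecaster assumed that the two heteroatoms are alike in size and that the overall energy change would be small. It therefore expected a central transition state, and it expected both bonds at the ethyl carbon to be strongly stretched. The forecaster judged oxygen the weaker nucleophile, so that the distance to oxygen should be the longer of the two.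

Now read the labelled drawing yourself: `C[CH2:5][NH:6][CH:8](C)[OH:9]>>[H]/[N:6]=[CH:8]\C.C[CH2:5][OH:9]`. In the reactant C5 is bonded to N6, N6 to C8, and C8 to O9. Between reactant and products C5-O9 forms, C5-N6 breaks and C8-O9 breaks. In the drawn product C8-N6 rises to a double bond. The four labelled atoms make up the ring of the transition state.

For the geometry there, the calculation gives C5-O9 at 2.05 Å and C5-N6 at 2.39 Å and C8-O9 at 1.61 Å at the transition state. The guess that C5-O9 would be longer than C5-N6 does not hold. A word on terms before going on: the bond orders are of Wiberg's kind, in the IAO basis and the charges are IAO charges, at B3LYP-D3(BJ)/def2-SVP on the data set's geometries. On the two bonds at the ethyl carbon the calculation gives a C5-O9 bond order of 0.39 at the transition state and a C5-N6 bond order of 0.40. On the other side of the ring it gives a C8-O9 bond order of 0.67 and a C8-N6 bond order of 1.29. As shares of the change: C5-N6 has made 60% of its change in bond order, and C5-O9 has made 39% of its change in bond order. For the third bond, C8-O9 has made 31% of its change in bond order. Over the set, on average the three forming and breaking bonds stand at 43% of their change in bond order.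

Next the energies, and a convention for them: energies are given in electronic energy at B3LYP-D3/TZVP in the gas phase, unless something else is named, and a barrier is counted from the reactant as the data set optimised it on its own. Bond orders and charges are ours, at B3LYP-D3(BJ)/def2-SVP on the geometries of the RGD1 data set; the energies are that set's own, at B3LYP-D3/TZVP; the set assigned the saddle point to this reaction with a trained classifier, and it reports no path followed from it at a DFT level. For the forward step the calculation gives an 89.1 kcal/mol barrier in electronic energy at B3LYP-D3/TZVP in the gas phase (above the reactant as the data set optimised it on its own). Between the two sides it gives a 17.0 kcal/mol reaction energy in electronic energy at B3LYP-D3/TZVP in the gas phase (between the molecules of the two sides, each as the data set optimised it on its own). At this level, and counted this way, the step is more uphill than the forecaster assumed. For the way back it gives a 72.1 kcal/mol reverse barrier in electronic energy at B3LYP-D3/TZVP in the gas phase (above the separate products, each as the data set optimised it on its own).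

That leaves the verdicts, item by item. On the height: the blind forecast of 58.0 kcal/mol for the barrier in electronic energy at B3LYP-D3/TZVP in the gas phase (above the reactant as the data set optimised it on its own) was 31.1 kcal/mol too low. On the bond to oxygen: the blind forecast of 2.10 Å for C5-O9 at the transition state was 0.05 Å too long, which counts as a hit. On the bond to nitrogen: the forecast of 2.05 Å for C5-N6 was 0.34 Å too short. On the position of the saddle point: the blind forecast that the transition state would be central holds: the saddle point is central.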